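`Cc1ccc(/[CH:6]=[CH:8]/[CH2:3][O:2][CH:7]=[CH2:4])cc1`

One bond has to be made, C4-C6, and one has to be broken, O2-C3. I start from `Cc1ccc(/[CH:6]=[CH:8]/[CH2:3][O:2][CH:7]=[CH2:4])cc1`. O2 links the methylene C3 to the vinyl carbon C7, and C7 is double-bonded to the terminal C4. On the other side C3 is joined to C8, and C8 is double-bonded to C6, the carbon that bears the tolyl ring. I count the chain: C4, C7, O2, C3, C8, C6. Six atoms, with a double bond at each end and the carbon-oxygen single bond in the middle.

Now I push the bonds round. C4-C6 forms. O2-C3 breaks. C7-O2 rises to a double bond, which makes C7 an aldehyde carbon. C3-C8 rises to a double bond, which leaves a terminal vinyl group. C4-C7 drops to a single bond. C8-C6 drops to a single bond. That lands me on `Cc1ccc([C@@H:6]([CH2:4][CH:7]=[O:2])[CH:8]=[CH2:3])cc1`, where C6 is now a stereocentre carrying the tolyl ring, the vinyl group and the methylene C4. All six changes belong to the same step.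

At the saddle point the reacting atoms form a ring of six atoms, and its shape is a boat. That saddle point and the minima on both sides were optimised at B3LYP-D3(BJ)/def2-SVP in the gas phase. The other levels are single points on those structures.

What do I want to know? How high is the barrier at the geometry's own level? What does each of the other levels make of the same step? How does the reaction energy come out at each of them? By how much does each barrier differ from the first one?

I fix the convention: what follows is electronic energy at B3LYP-D3(BJ)/def2-SVP in the gas phase wherever nothing else is named, with each barrier counted from the reactant at its lowest located minimum.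

Barriers come next, and I take all four levels in one go: keeping the structures of the saddle point and of the minima on both sides as B3LYP-D3(BJ)/def2-SVP gave them, the barrier in electronic energy above the reactant at its lowest located minimum in the gas phase is 30.9 kcal/mol at B3LYP-D3(BJ)/def2-SVP, 34.8 kcal/mol at B3LYP/def2-SVP, 28.5 kcal/mol at B3LYP-D3(BJ)/def2-TZVP and 37.4 kcal/mol at ωB97M-V/def2-TZVP.

Now the reaction energies. The geometry's own level yields a reaction energy of -10.4 kcal/mol in electronic energy between the separate, relaxed molecules of the two sides at B3LYP-D3(BJ)/def2-SVP in the gas phase. Leaving the dispersion term out, I find a reaction energy of -6.4 kcal/mol in electronic energy between the separate, relaxed molecules of the two sides at B3LYP/def2-SVP//B3LYP-D3(BJ)/def2-SVP in the gas phase. Next in my list stands a reaction energy of -10.4 kcal/mol in electronic energy between the separate, relaxed molecules of the two sides at B3LYP-D3(BJ)/def2-TZVP//B3LYP-D3(BJ)/def2-SVP in the gas phase. The fourth level returns a reaction energy of -12.8 kcal/mol in electronic energy between the separate, relaxed molecules of the two sides at ωB97M-V/def2-TZVP//B3LYP-D3(BJ)/def2-SVP in the gas phase.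

Then the shifts against the starting level. For the dispersion term, at B3LYP-D3(BJ)/def2-SVP, in electronic energy, the D3(BJ) dispersion term lowers the barrier, counted from the reactant at its lowest located minimum, by 3.9 kcal/mol. For the triple-zeta single point, set against B3LYP-D3(BJ)/def2-SVP, B3LYP-D3(BJ)/def2-TZVP//B3LYP-D3(BJ)/def2-SVP lowers the barrier, counted from the reactant at its lowest located minimum, by 2.4 kcal/mol, both in electronic energy in the gas phase. For the remaining level, set against B3LYP-D3(BJ)/def2-SVP, ωB97M-V/def2-TZVP//B3LYP-D3(BJ)/def2-SVP raises the barrier, counted from the reactant at its lowest located minimum, by 6.5 kcal/mol, both in electronic energy in the gas phase.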